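`Cc1[cH:6]/[c:7]1=[N:5]\[C:1](C)=O`

Let us start with the bonds. C1-C6 forms, C1-N5 breaks, and C6-C7 breaks. We write the reactant as `Cc1[cH:6]/[c:7]1=[N:5]\[C:1](C)=O` and the product as `C/C(=[CH:6]/[C:1](C)=O)[C:7]#[N:5]`.

What do the drawings tell us? In the reactant, C6 and C7 are two members of a three-membered carbon ring, and the third ring carbon carries a methyl group. C7 holds an exocyclic double bond to N5, and N5 carries the acetyl carbon C1. In the product the acetyl group stands on C6, the small ring is gone, and C7 and N5 make up a cyano group. So the acetyl carbon passes from nitrogen to carbon while the ring opens, all in the same step. At the saddle point the reacting atoms C1, N5, C7 and C6 form a ring of four atoms.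

Now we need energies, and with them a convention: the level is B3LYP-D3(BJ)/def2-SVP in the gas phase and the energies are given in electronic energy, unless something else is named; a barrier is counted from the minimum at the reactant end of the path.

Two questions go up on the whiteboard. How high is the climb to this saddle point at the level where the geometries were optimised? And what do the other two levels give as single points on those same optimised structures, the saddle point and the minima on both sides of it?

We take the levels by name, keeping the two that share a basis set next to each other. For the geometry's own level the calculation finds a barrier of 58.2 kcal/mol in electronic energy above the minimum at the reactant end of the path at B3LYP-D3(BJ)/def2-SVP in the gas phase. Next on our list comes a barrier of 60.0 kcal/mol in electronic energy above the minimum at the reactant end of the path at B3LYP/def2-SVP//B3LYP-D3(BJ)/def2-SVP in the gas phase. For the remaining level we write down a barrier of 62.5 kcal/mol in electronic energy above the minimum at the reactant end of the path at M06-2X/def2-TZVP//B3LYP-D3(BJ)/def2-SVP in the gas phase.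

The reaction energies get their own corner of the board. Computed between the two minima, we have a -32.2 kcal/mol reaction energy in electronic energy between the minima at the two ends of the path at B3LYP-D3(BJ)/def2-SVP in the gas phase. Beside it stands a -30.4 kcal/mol reaction energy in electronic energy between the minima at the two ends of the path at B3LYP/def2-SVP//B3LYP-D3(BJ)/def2-SVP in the gas phase. The third entry is a -29.6 kcal/mol reaction energy in electronic energy between the minima at the two ends of the path at M06-2X/def2-TZVP//B3LYP-D3(BJ)/def2-SVP in the gas phase.

That leaves the shifts of the barrier against the geometry's own level, in the same order. In electronic energy in the gas phase, the change from B3LYP-D3(BJ)/def2-SVP to B3LYP/def2-SVP//B3LYP-D3(BJ)/def2-SVP raises the barrier, counted from the minimum at the reactant end of the path, by 1.7 kcal/mol. In electronic energy in the gas phase, the change from B3LYP-D3(BJ)/def2-SVP to M06-2X/def2-TZVP//B3LYP-D3(BJ)/def2-SVP raises the barrier, counted from the minimum at the reactant end of the path, by 4.3 kcal/mol.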